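Which bonds have to be made and broken in `COC(=O)[N:5]=[N+:7]=[N-:3].NC(=O)[CH:1]=[CH2:9]>>COC(=O)[N:5]1[N:7]=[N:3][C@@H:1](C(N)=O)[CH2:9]1`?

Two new bonds have to be made, N5-C9 and N3-C1, and no bond breaks outright. As drawn, from left to right, this step is a 1,3-dipolar cycloaddition of an azide to an alkene. Take the left side. The azide is a chain of three nitrogens, N5, N7 and N3, drawn with a positive charge on N7 and a negative charge on N3. N5, at the other end of the chain from N3, carries a methoxycarbonyl group, a carbonyl carbon with a methoxy oxygen on it. The alkene is acrylamide: C1 carries one hydrogen and the carboxamide group, and C9 is a methylene end with two hydrogens. On the right side stands a single molecule, a ring of five atoms, three nitrogens and two carbons, with both formal charges gone. N3, the nitrogen with no substituent, forms its new bond to C1, the carbon with the carboxamide group; N5 forms its new bond to the methylene carbon C9. N5-N7 drops to a single bond, and C9-C1 drops to a single bond. C1 is now a stereocentre, drawn with one configuration.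

One set of geometries, optimised at B3LYP-D3(BJ)/def2-SVP, serves both levels; all energies are electronic energies in the gas phase; by reaction energy is meant the difference between the separate, relaxed molecules of the two sides. The reaction energy of this step is -31.5 kcal/mol at B3LYP-D3(BJ)/def2-SVP, -32.4 kcal/mol at ωB97M-V/def2-TZVP: a shift of -0.9 kcal/mol. Over 636 counted steps of this class, the same change of level shifts the reaction energy by -2.8 kcal/mol in the median, by -3.9 kcal/mol to -1.6 kcal/mol in eight of ten; this step is among those counted and lies over that span. Given a further step of the class, the reaction energy at ωB97M-V/def2-TZVP is estimated as the one at B3LYP-D3(BJ)/def2-SVP less 2.8 kcal/mol, with a margin of 1.2 kcal/mol, that span's farthest reach from its median; the margin tells how well the one level can stand in for the other in this class, not how accurate either is. Applied to this step, the rule turns -31.5 kcal/mol into -34.3 kcal/mol (less 2.8 kcal/mol); at ωB97M-V/def2-TZVP the calculation gives -32.4 kcal/mol, 1.9 kcal/mol away, outside the margin.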